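I start with the two molecules as drawn. One is `CC(=O)[N-:2][N+:9](C)=[CH2:7]`. N2 carries the negative formal charge and sits next to an acetyl group. N9 carries the positive formal charge, bears a methyl group, and is drawn with a double bond to the methylene carbon C7. The other molecule is `CO[CH:6]=[CH2:1]`. C6 bears the methoxy group. C1 is the plain methylene end of its double bond.

Now the product, `CO[C@H:6]1[N:2](C(C)=O)[N:9](C)[CH2:7][CH2:1]1`. I trace the ring atom by atom: C6, N2, N9, C7, C1, and round again to C6. That is a ring of five atoms. The acetyl group still sits on N2, the methyl group on N9, the methoxy group on C6.

I list what has to happen. C7-C1 forms. N2-C6 forms. C7-N9 drops to a single bond. C1-C6 drops to a single bond. Two bonds form, carbon to carbon at one end and nitrogen to carbon at the other. The calculation has the transition state in the endo shape.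

My questions are these. Where do the four reacting ends stand at the start of the stretch in which the bonds change? How high is the barrier? Where on the path does the transition state lie? Do the two new bonds change as a pair or one after the other? Where does everything stand at the product end?

I need conventions before any number. For the energies, energies are given in electronic energy at B3LYP-D3(BJ)/def2-SVP in the gas phase, unless something else is named, and a barrier is counted from the complex of the two partners. For the bonds, bond orders are Wiberg bond orders in the IAO basis.

I go to the reactant end and look at the two gaps, C7 to C1 and N2 to C6. In the calculation, at 3% of the stretch of the path in which the bonds change the electronic energy at B3LYP-D3(BJ)/def2-SVP in the gas phase is 2.4 kcal/mol above the complex of the two partners, with C7-C1 at 2.68 Å (bond order 0.09), N2-C6 at 2.71 Å (0.06).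

Next I ask for the top of the path. The climb comes out as a barrier of 7.1 kcal/mol in electronic energy above the complex of the two partners at B3LYP-D3(BJ)/def2-SVP in the gas phase. On the same geometries, a second treatment of the energy yields a barrier of 11.4 kcal/mol in electronic energy above the complex of the two partners at ωB97M-V/def2-TZVP//B3LYP-D3(BJ)/def2-SVP in the gas phase.

Where does that top sit? By the computed path, the transition state comes at 34% of the stretch of the path in which the bonds change.

Now the sequence of the two new bonds. I settle that question before moving on. As for the sequence, along the path C7-C1 changes before N2-C6.

What remains is the product end. I look at the same two contacts again, and at the energy that goes with them. On the computed path, at 97% of the stretch of the path in which the bonds change the electronic energy at B3LYP-D3(BJ)/def2-SVP in the gas phase is 28.5 kcal/mol below the complex of the two partners, with C7-C1 at 1.55 Å (bond order 0.98), N2-C6 at 1.64 Å (0.86).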